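Two bonds have to break in `Clc1ccccc1[C:1]1=[C:9](Cl)[C@H:5]2CC[C@@H:3]1[C:4]2=[O:7]>>[O+:7]#[C-:4].Clc1ccccc1[C:1]1=[CH:3]CC[CH:5]=[C:9]1Cl`: C5-C4 and C3-C4. As drawn, from left to right, this step is a cheletropic loss of carbon monoxide from a cyclic ketone to a diene. The drawn reactant is a bicyclic ketone, a six-membered carbocycle spanned by a one-carbon carbonyl bridge. Both breaking bonds run to C4, the carbonyl carbon. On the right, C4 stands with O7 alone, the two drawn with a triple bond.

What else has to change? The ring double bond moves: C9-C1 drops to a single bond, while C5-C9 rises to a double bond and C1-C3 rises to a double bond. C9 bears a chlorine and C1 an ortho-chlorophenyl group, whereas C3 and C5 each carry one hydrogen. C5 is joined to the chlorine-bearing carbon and C3 to the aryl-bearing carbon, so the two ends of the bridge are different as drawn.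

Does that difference show in the breaking bonds? What has to be known is how each one stands at the saddle point. The path starts from C5-C4 at 1.55 Å at the reactant end of the path and C3-C4 at 1.54 Å. Next comes 2.13 Å for C5-C4 and 2.06 Å for C3-C4 at the transition state. Does a length tell how much of each bond is gone? For that, a second measure is needed. By bond order is meant the Wiberg bond order in the IAO basis, by charge the IAO charge, at B3LYP-D3(BJ)/def2-SVP. The bond order of C5-C4 at the transition state, 0.38, and that of C3-C4, 0.42, are about the same, and at the transition state, C5-C4 and C3-C4 are about equally far along.

Where does that place the saddle point between the two ends? The two breaking bonds have made 57% of their change in bond order on average at the transition state, and this is a central transition state. Is there a further stage hiding along the path? Along the path the bonds change in one stage, with a synchronicity of 0.97 at the transition state.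

Has the departing carbon changed electronically by then? Beside a charge of 0.40 e on C4 at the reactant end of the path stands a charge of 0.19 e on C4 at the transition state.

Only now comes the question of height. Here the level is PBE0-D3(BJ)/def2-TZVP//B3LYP-D3(BJ)/def2-SVP in the gas phase, energies are told in electronic energy and a barrier is measured from the reactant at its lowest located minimum, save where something else is named. Can one functional and basis set be trusted alone? One set of structures, the saddle point and the minima on both sides as optimised at B3LYP-D3(BJ)/def2-SVP, gives a barrier in electronic energy above the reactant at its lowest located minimum in the gas phase of 35.4 kcal/mol at B3LYP-D3(BJ)/def2-SVP, 42.2 kcal/mol at PBE0-D3(BJ)/def2-SVP, 43.1 kcal/mol at ωB97X-D/def2-SVP, 40.3 kcal/mol at ωB97X-D/def2-TZVP and 39.5 kcal/mol at PBE0-D3(BJ)/def2-TZVP. Does a continuum medium matter? In the calculation, the barrier, counted from the reactant at its lowest located minimum, rises by 2.3 kcal/mol on the way from the gas phase into the SMD (solvation model based on density) continuum model of acetonitrile, at B3LYP-D3(BJ)/def2-SVP, in electronic energy.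

And where does the step end? The calculation closes it with an 18.3 kcal/mol reaction energy between the separate, relaxed molecules of the two sides, in electronic energy at PBE0-D3(BJ)/def2-TZVP//B3LYP-D3(BJ)/def2-SVP in the gas phase. With the geometries unchanged, a better level, ωB97M-V/def2-TZVP, gives this step a barrier of 38.1 kcal/mol and a reaction energy of +8.3 kcal/mol.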